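On seeing `COC(=O)[N-:3][N+:8](C)=[CH2:6].COC[CH:7]=[CH2:4]>>COC[C@@H:7]1[CH2:6][N:8](C)[N:3](C(=O)OC)[CH2:4]1`, the forecaster thought of C6 as the positive end of a dipole and of N3 as its negative end.

The step drawn here, read from left to right, is a 1,3-dipolar cycloaddition of an azomethine imine to an alkene. Partner A is `[CH2:6]=[N+:8](C)[N-:3]C(=O)OC`, which bears N3, C6 and N8, and partner B is `[CH2:4]=[CH:7]COC`, which bears C4 and C7. N3 carries the ester group and a formal negative charge. N8 carries the methyl group and a formal positive charge, and it is double-bonded to C6. In the alkene, C7 bears the methoxymethyl group and C4 is the methylene end. Two bonds form, C6-C7 and N3-C4. C6-N8 drops to a single bond. C7-C4 drops to a single bond as well. The drawn product, `COC[C@@H]1CN(C)N(C(=O)OC)C1`, holds a five-membered ring.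

What should decide the length of each forming bond? The forecaster judged C6 to be the electrophilic end of the dipole. It reasoned that the nucleophilic character of partner B would lie mainly on C7, since the alkyl branch should push density there, but this is probably mistaken, as an alkyl group usually makes the far carbon, here C4, the nucleophilic end. The forecaster argued that the lone pair of N3 would be delocalized into the ester group, and that this should blunt its reactivity. It expected C6-C7 to be clearly the shorter of the two bonds at the transition state, with N3-C4 the longer.

How high should the barrier be? The forecaster reasoned that partner B carried no activating group and that the ester group stabilized the dipole. It concluded that both features should push the barrier up.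

What should the transition state look like? The forecaster pictured a central one. It expected forming bonds lying between van der Waals contact and their product lengths.

Now the lengths themselves. The optimised saddle point has a C6-C7 distance of 2.26 Å at the transition state. The forecast of 2.18 Å for C6-C7 came out 0.08 Å too short, which counts as a hit. The second forming bond stands at an N3-C4 distance of 2.22 Å. The forecast of 2.38 Å for N3-C4 came out 0.16 Å too long.

Next comes the position of the saddle point on the path. By bond order is meant the Wiberg bond order in the IAO basis, by charge the IAO charge, at B3LYP-D3(BJ)/def2-SVP. In the finished ring the calculation has a C6-C7 distance of 1.54 Å at the product end of the path and an N3-C4 distance of 1.47 Å. How far have the forming bonds come toward that ring? The saddle point carries C6-C7 with a bond order of 0.33 at the transition state and N3-C4 with a bond order of 0.30. The two bonds drawn double in the reactants carry C6-N8 with a bond order of 1.41 and C7-C4 with a bond order of 1.56. The pair of forming bonds shows a synchronicity of 0.96 at the transition state. On average the two forming bonds stand at 31% of their change in bond order at the transition state. The blind forecast that the transition state would be central does not hold: this is an early transition state.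

Which pairing of frontier orbitals has the narrower gap? For the separate partners, the gap from the HOMO of partner B to the LUMO of partner A at B3LYP-D3(BJ)/def2-SVP, 5.4 eV, is smaller than the gap from the HOMO of partner A to the LUMO of partner B at B3LYP-D3(BJ)/def2-SVP, 6.1 eV.

What does it cost to bring the two partners into the shape of the saddle point, and what comes back? The level is ωB97M-V/def2-TZVP//B3LYP-D3(BJ)/def2-SVP in the gas phase, the energies are given in free energy (harmonic, 1 atm) and a barrier is counted from the complex of the two partners, unless something else is named. The calculation asks for 9.3 kcal/mol of electronic energy to distort partner A into its transition-state shape at B3LYP-D3(BJ)/def2-SVP in the gas phase. The bill continues with 8.6 kcal/mol of electronic energy to distort partner B into its transition-state shape at B3LYP-D3(BJ)/def2-SVP in the gas phase. Against these stands an electronic interaction energy of -18.1 kcal/mol between the two distorted partners at the transition state at B3LYP-D3(BJ)/def2-SVP in the gas phase.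

What does the whole step release? Closing the ring comes with a -38.4 kcal/mol reaction energy between the minima at the two ends of the path, in free energy (harmonic, 1 atm) at ωB97M-V/def2-TZVP//B3LYP-D3(BJ)/def2-SVP in the gas phase.

That leaves the height of the pass. On the geometries optimised at B3LYP-D3(BJ)/def2-SVP, the saddle point's and those of the minima on both sides, the barrier in free energy (harmonic, 1 atm) above the complex of the two partners in the gas phase comes to 10.7 kcal/mol at B3LYP-D3(BJ)/def2-SVP, 10.8 kcal/mol at B3LYP-D3(BJ)/6-31G(d), 12.2 kcal/mol at M06-2X/6-31G(d), 14.2 kcal/mol at ωB97X-D/6-311+G(d,p) and 14.3 kcal/mol at ωB97M-V/def2-TZVP. The blind forecast of 22.0 kcal/mol for the barrier in free energy (harmonic, 1 atm) above the complex of the two partners at ωB97M-V/def2-TZVP//B3LYP-D3(BJ)/def2-SVP in the gas phase came out 7.7 kcal/mol too high.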